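A: Look first at the structures as drawn, `C[C@@H:9]1[CH:2]=[C:7](c2ccco2)[CH2:6][C:4]1=[O:3]` and `C[C@H:9]1[CH:2]=[C:7](C=O)[CH2:6][C:4]1=[O:3]`. Each holds a ring of five carbons. C4 carries O3 and is bonded to C9 and C6, C9 bears a methyl group, and C2 and C7 share the ring double bond. The two reactants differ in one group, the one on C7: 2-furyl in the first, formyl in the second.

B: Where does that group stand relative to the reacting atoms?

A: C9-C4 breaks and C6-C4 breaks, so C4 and O3 leave as carbon monoxide. C9-C2 and C7-C6 rise to double bonds and C4-O3 to a triple bond, while C2-C7 drops to a single bond. C7 bears the group and stands next to C6, one of the two atoms that lose their bond to C4.

B: From the structures alone, what would one expect for the barrier?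

A: The forecaster reasoned that the electron pair of the breaking bonds would pass largely to C4. It expected the four-carbon fragment to carry some cationic character. The forecaster thought that the 2-furyl group would push electron density into that fragment and stabilise the transition state. It argued that the formyl group would pull density out and destabilise it. The forecaster expected the 2-furyl member to have the lower barrier, and it guessed a size for the gap.

B: Barriers are counted from the reactant at its lowest located minimum; unless something else is named they are given in electronic energy, in the gas phase, at ωB97M-V/def2-TZVP//B3LYP-D3(BJ)/def2-SVP. On the order of the two members, the blind forecast that the 2-furyl member would have the lower barrier does not hold: the barrier in electronic energy above the reactant at its lowest located minimum at ωB97M-V/def2-TZVP//B3LYP-D3(BJ)/def2-SVP in the gas phase for the 2-furyl member, 55.2 kcal/mol, is higher than that for the formyl member, 52.9 kcal/mol.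

A: Taken from the formyl member to the 2-furyl member, the barrier in electronic energy above the reactant at its lowest located minimum at ωB97M-V/def2-TZVP//B3LYP-D3(BJ)/def2-SVP in the gas phase of the 2-furyl member lies 2.3 kcal/mol above that of the formyl member. The blind forecast of 2.0 kcal/mol for the gap by which the 2-furyl member would lie below the other, both barriers taken in electronic energy above the reactant at its lowest located minimum at ωB97M-V/def2-TZVP//B3LYP-D3(BJ)/def2-SVP in the gas phase, came out 4.3 kcal/mol too large.

B: Now the transition states, bond by bond. Start at C6-C4, beside the group, and go on to C9-C4.

A: The bond orders are of Wiberg's kind, in the IAO basis and the charges are IAO charges, at B3LYP-D3(BJ)/def2-SVP. For these bonds, the two members are about the same in the share of its change in bond order that C9-C4 has made, the share of its change in bond order that C6-C4 has made and the charge on C9, all at the transition state. Between the two of them, C9-C4 is further along than C6-C4 at the transition state of the formyl member.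

B: And the place of the saddle point along the path?

A: The transition state is central in both members.

B: What charge sits on the atoms that part company?

A: The calculation has -0.25 e on C6 at the transition state of the formyl member, beside -0.27 e on C6 at the transition state of the 2-furyl member. At the departing carbon, the charge on C4 at the transition state of the 2-furyl member, 0.19 e, is more negative than that at the transition state of the formyl member, 0.22 e.

B: Where does the step end?

A: In `C=C(/C=C/C)c1ccco1` or `C=C(C=O)/C=C/C`, each with carbon monoxide beside it. Between the two, the reaction energy in electronic energy between the separate, relaxed molecules of the two sides at ωB97M-V/def2-TZVP//B3LYP-D3(BJ)/def2-SVP in the gas phase for the formyl member, 24.5 kcal/mol, is lower than that for the 2-furyl member, 26.7 kcal/mol.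

B: And with the energies taken where the geometries were optimised?

A: There, the barrier in electronic energy above the reactant at its lowest located minimum at B3LYP-D3(BJ)/def2-SVP in the gas phase for the formyl member, 49.6 kcal/mol, is lower than that for the 2-furyl member, 52.3 kcal/mol.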